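Two molecules stand on the left of the arrow. In `[BH3-:7][N@@H+:6](C)CC#N` the nitrogen N6 carries a methyl group, a cyanomethyl group, the hydrogen H6 and the boron B7, and it bears the positive formal charge. B7 carries three hydrogens, among them H7, and bears the negative formal charge. In `C/[CH:5]=[N:1]/C` the carbon C5 carries a methyl group and one hydrogen and is double-bonded to N1, which carries a methyl group of its own.

Drawn in full, with labels, the step is `C[N@@H+:6](CC#N)[BH3-:7].C/[CH:5]=[N:1]/C>>C[N:6](CC#N)[BH2:7].C[CH2:5][NH:1]C`.

The step drawn here, read from left to right, is a transfer of two hydrogens from an amine borane to an imine.

Read across the arrow, the labels name the changes. H6 goes from N6 to N1, so H6-N6 breaks and H6-N1 forms. H7 goes from B7 to C5, so B7-H7 breaks and H7-C5 forms. C5-N1 drops to a single bond. What stands on the right is `[BH2:7][N:6](C)CC#N`, with B7 bound to N6 and two hydrogens left on B7, and `C[CH2:5][NH:1]C`, where N1 carries the former H6 and C5 carries the former H7.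

The drawing gives the ends of the step and leaves the path between them open. Unless something else is named, an energy here is an electronic energy at B3LYP-D3(BJ)/def2-SVP in the gas phase and a barrier is counted from the complex of the two partners. The bond orders are of Wiberg's kind, in the IAO basis and the charges are IAO charges. The atoms to watch are H6 and H7, each with both of its partners: the point at 5% of the stretch of the path in which the bonds change has an electronic energy at B3LYP-D3(BJ)/def2-SVP in the gas phase of 14.5 kcal/mol above the complex of the two partners, with 1.58 Å for H6-N1 (bond order 0.19), 2.10 Å for H7-C5 (0.04), 1.07 Å for H6-N6 (0.70), 1.23 Å for B7-H7 (0.92).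

Where does the transition state lie? 33% of the stretch of the path in which the bonds change lies before the transition state. Back on H6 and H7, with the same bonds in view, the point at 33% of the stretch of the path in which the bonds change has an electronic energy at B3LYP-D3(BJ)/def2-SVP in the gas phase of 23.4 kcal/mol above the complex of the two partners, with 1.21 Å for H6-N1 (bond order 0.54), 1.78 Å for H7-C5 (0.19), 1.39 Å for H6-N6 (0.35), 1.30 Å for B7-H7 (0.75).

How high is the barrier? The calculation arrives at a barrier that comes to 23.4 kcal/mol above the complex of the two partners, in electronic energy at B3LYP-D3(BJ)/def2-SVP in the gas phase. Beside it stands a barrier that comes to 27.3 kcal/mol above the complex of the two partners, in electronic energy at ωB97M-V/def2-TZVP//B3LYP-D3(BJ)/def2-SVP in the gas phase.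

How far have the bonds come at the transition state? At the transition state the four forming and breaking bonds stand, on average, at 37% of their change in bond order; under 40% counts as early and over 60% as late, so it is early; the per cent of the stretch measures something else, the place on the way.

Which of the bonds to H6 and H7 have come further there? H6-N1 is further along than H7-C5 at the transition state, and H6-N1 is further along than B7-H7 at the transition state. For H6 alone, H6-N1 and H6-N6 are about equally far along at the transition state; for H7 alone, B7-H7 and H7-C5 are about equally far along at the transition state.

Do the bonds change together or one after the other? Along the path H7-C5 lags behind H6-N1, along the path B7-H7 lags behind H6-N1, and along the path B7-H7 lags behind H6-N6. The path runs in one stage.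

At 33% of the stretch of the path in which the bonds change, the path is not yet at its end: the energy there lies 37.9 kcal/mol above the minimum at the product end of the path. The step as a whole has a reaction energy that comes to -14.5 kcal/mol between the minima at the two ends of the path, in electronic energy at B3LYP-D3(BJ)/def2-SVP in the gas phase.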